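What happens in this step, and how high is its barrier?

Begin with the drawing: `O=C1c2c(O)ccc(O)c2C(C(=C1Cl)Oc1cc(cc([c:8]1)OC[CH:7]=[CH2:3])O)=O>>[CH2:3][C@H:7]1[c:8]2c(OC3=C(Cl)C(c4c(ccc(c4C3=O)O)O)=O)cc(cc2OC1)O`. C8 is the aromatic carbon drawn as the radical centre. One neighbour of C8 carries the allyloxy group. The other neighbour carries the oxygen that links this ring to the chlorine-bearing ring with its two carbonyl groups. C7 is the inner alkene carbon of the allyl group, attached to the methylene next to the ether oxygen, and C3 is the terminal methylene.

Now compare the two sides. The one bond that forms is C7-C8, and C3-C7 turns into a single bond. In the product, C3 is a methylene radical on C7. The product also holds a new ring containing the ether oxygen.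

In kind, the step is a closure of a five-membered ring by an aryl radical at an allyl group.

So how far apart are C7 and C8 at the saddle, and what does the alkene bond look like there? The computed structure shows C7-C8 measuring 2.38 Å at the transition state, beside a C3-C7 length of 1.34 Å in the transition structure. Compare C3-C7 measuring 1.32 Å at the reactant end. The new ring shows C7-C8 of length 1.52 Å at the end of the path, beside C3-C7 of length 1.48 Å at the path's product end.

Now for the energy: barriers start from the reactant-side minimum, as gas-phase electronic energy. The energies and structures were obtained with the neural network potential OrbMol v2.

How large is the barrier? The calculation yields a barrier of 1.5 kcal/mol. The path began from one initial conformer.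

And how do the two sides compare? The step has a reaction energy that comes to -37.3 kcal/mol between the minima at either end. The potential aims to copy ωB97M-V/def2-TZVPD.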